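Straight from the drawing, what sits on and next to the reacting atoms: `C[S@@:1](=O)[O:4][CH2:9][C:7]#[C:6]c1c(F)c(F)c(F)c(F)c1F>>C[S@@:1](=O)(=[O:4])[C:6](c1c(F)c(F)c(F)c(F)c1F)=[C:7]=[CH2:9]`. The step drawn here, read from left to right, is a [2,3] rearrangement of a propargyl sulfinate to an allenyl sulfone.

Reactant notes. S1 is the sulfur of the sulfinate, drawn with a defined configuration. It carries a methyl group, an unlabelled oxygen drawn double, and O4 drawn single. O4 links S1 to C9, a methylene carbon with two hydrogens. C9 is attached to C7, and C7 is joined by a triple bond to C6. Neither alkyne carbon carries a hydrogen: C7 has C9 as its other neighbour, and C6 bears a pentafluorophenyl ring, a benzene ring with fluorine on all five remaining positions. S1 and C6 share no bond in the reactant, though the chain S1, O4, C9, C7, C6 connects them.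

Changes between labelled atoms: C6-S1 forms and C9-O4 breaks. O4-S1 rises to a double bond, and so does C7-C9. C6-C7 is drawn triple in the reactant and double in the product. At the saddle point the reacting atoms form a ring of five atoms: S1, O4, C9, C7 and C6.

New in the product: an allene unit, with C7 in the middle, C9 as its terminal methylene, and C6 bearing both S1 and the pentafluorophenyl ring. S1 is now a sulfone sulfur with two oxygens drawn double.

Measured from the reactant at its lowest located minimum, the two barriers share one level, B3LYP-D3(BJ)/def2-SVP, which also gave geometries and harmonic frequencies; the gas counts as ideal, 1 atm, 298.15 K; in this class one molecule passes through the saddle point. A Gibbs free energy of activation adds to the electronic barrier the changes in zero-point energy, thermal enthalpy and, times minus the temperature, entropy. This step's barrier: 35.6 kcal/mol in electronic energy, 37.2 kcal/mol in free energy; the correction is +1.6 kcal/mol. Four in five of 30 counted steps of the class show a correction from 0.0 kcal/mol to +2.3 kcal/mol, median +1.6 kcal/mol; this step's correction lies inside that range. The rule to carry over: electronic barrier plus 1.6 kcal/mol gives the barrier in free energy, within 1.6 kcal/mol for at least four in five counted steps. On this step the rule predicts 37.2 kcal/mol, the calculation finds 37.2 kcal/mol, 0.0 kcal/mol away, inside the margin. The def2-SVP basis is too small for the bonds of oxidised sulfur. On the same geometries the more reliable ωB97M-V/def2-TZVP gives this step an electronic barrier of 28.0 kcal/mol.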